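What could the forecaster see? Only the structures, the bonds that change, the level, the medium and the questions asked. It saw no number of the calculation. I start from the same place.

Here is the step as drawn: `CS[C:3](=[S:4])[O:1][C:5]1(C2CC2)CC[CH2:7]1>>CS[C:3]([SH:4])=[O:1].C1CC1[C:5]1=[CH:7]CC1`.

As drawn, from left to right, this step is a Chugaev elimination.

I read the left side atom by atom. C5 is a carbon of a four-membered ring. It carries O1 and a cyclopropyl group. C7 is its ring neighbour, and C7 bears H7. O1 links C5 to C3. C3 carries a methylthio group and a double bond to S4. So S4 and H7 belong to one molecule, at opposite ends of a chain that runs through C3, O1, C5 and C7.

Now the right side. There the former H7 sits on S4, and C3 carries a double bond to O1. The second product keeps the four-membered ring and the cyclopropyl group, with a double bond between C5 and C7.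

I can write the bookkeeping. One bond forms: H7-S4. Two break: H7-C7 and C5-O1. C7-C5 rises to a double bond. O1-C3 rises to a double bond. C3-S4 drops to a single bond.

Now I follow the forecaster. The forecaster reasoned that S4 would take H7 from C7 as C5-O1 broke. The forecaster reasoned that a tertiary C5 would give up O1 easily. It expected the cyclopropyl group to help C5 carry positive character. That should lower the barrier. It expected the new double bond inside the small ring to push the barrier up. The forecaster concluded that the two effects would leave one net figure for the barrier. It expected C5-O1 to be long at the saddle point. It expected H7-C7 to be clearly stretched as well, with the soft S4 reaching out for H7. It guessed a length for each of these two bonds. The forecaster concluded that the transition state would be central overall.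

Time for the calculation. The energies need a footing. What follows is electronic energy at ωB97M-V/def2-TZVP on geometries from B3LYP-D3(BJ)/def2-SVP in the gas phase, with each barrier counted from the minimum at the reactant end of the path, wherever nothing else is named. How high is the climb? It comes out as a barrier of 33.9 kcal/mol at ωB97M-V/def2-TZVP//B3LYP-D3(BJ)/def2-SVP in the gas phase, in electronic energy, above the minimum at the reactant end of the path. The blind forecast of 35.0 kcal/mol for the barrier in electronic energy above the minimum at the reactant end of the path at ωB97M-V/def2-TZVP//B3LYP-D3(BJ)/def2-SVP in the gas phase was 1.1 kcal/mol too high, which counts as a hit. And the two ends of the path? I note a reaction energy of 11.2 kcal/mol at ωB97M-V/def2-TZVP//B3LYP-D3(BJ)/def2-SVP in the gas phase, in electronic energy, between the minima at the two ends of the path.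

Now the geometry. I begin with the carbon-oxygen bond. The optimised structures have C5-O1 measuring 1.46 Å at the reactant end of the path and C5-O1 measuring 2.27 Å at the transition state. The forecast of 2.05 Å for C5-O1 was 0.22 Å too short.

Next, the carbon-hydrogen bond. Here the path gives H7-C7 measuring 1.10 Å at the reactant end of the path and H7-C7 measuring 1.17 Å at the transition state. The forecast of 1.35 Å for H7-C7 was 0.18 Å too long.

On to the sulfur. The saddle point has H7-S4 measuring 2.01 Å, and then comes H7-S4 measuring 1.36 Å at the product end of the path. The reacting atoms form a ring of six atoms, with an angle H7-C7-C5-O1 of -21° at the transition state.

The lengths are done. I want a second measure now. By bond order is meant the Wiberg bond order in the IAO basis, by charge the IAO charge, at B3LYP-D3(BJ)/def2-SVP.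

I take the charges to begin with, in pairs. The oxygen has -0.31 e on O1 at the reactant end of the path and then -0.48 e on O1 at the transition state. The sulfur has -0.20 e on S4 at the reactant end of the path and then -0.25 e on S4 at the transition state.

I turn to the saddle point itself. The three drawn bonds show C5-O1 with a bond order of 0.17, H7-C7 with a bond order of 0.72 and H7-S4 with a bond order of 0.20. The neighbouring ring bonds show C7-C5 with a bond order of 1.18, O1-C3 with a bond order of 1.55 and C3-S4 with a bond order of 1.32.

Now I put each drawn bond on a scale from one end of the path to the other. C5-O1 stands at 80% of its change in bond order. For the two bonds to hydrogen, H7-C7 stands at 25% of its change in bond order, and H7-S4 stands at 21% of its change in bond order. Along the path H7-C7 and H7-S4 change together. For the sequence, along the path H7-C7 lags behind C5-O1, and along the path H7-S4 lags behind C5-O1.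

One question remains, the shape of the whole path. The path runs in one stage. Last comes the overall position of the saddle point. The three forming and breaking bonds have made 42% of their change in bond order on average at the transition state. The blind forecast that the transition state would be central holds: the saddle point is central.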